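In `CC[C:8]#[N+:5][CH2-:4]` an ethyl group sits on C8, and C4 is a bare methylene end that carries two hydrogens. N5 stands between these two carbons, drawn with a formal plus charge, and C4 is drawn with the formal minus charge. C8 and N5 are joined by a triple bond, N5 and C4 by a single bond. The other molecule, `C[C:3]#[C:1]c1ccc(Cl)cc1`, has a different group on each end of its triple bond: a methyl group on C3 and a chlorophenyl ring on C1, with the chlorine para to the point of attachment. Neither alkyne carbon bears a hydrogen. The reaction as drawn is `CC[C:8]#[N+:5][CH2-:4].C[C:3]#[C:1]c1ccc(Cl)cc1>>CC[C:8]1=[N:5][CH2:4][C:3](C)=[C:1]1c1ccc(Cl)cc1`. The step drawn here, read from left to right, is a 1,3-dipolar cycloaddition of a nitrile ylide to an alkyne.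

Two bonds form, each joining an end of the ylide to an end of the alkyne. C8-C1 links the carbon bearing the ethyl group to the carbon bearing the chlorophenyl ring. C4-C3 links the methylene end to the carbon bearing the methyl group. The new ring has five members: C8, N5, C4, C3 and C1. In the product C1-C3 is a double bond, the carbon-nitrogen link at C8 is a double bond too, and the formal charges are gone. C1 now bears the chlorophenyl ring and is bonded to C8 and C3, C3 bears the methyl group and is bonded to C4 and C1, and C4 is a ring methylene.

One level throughout, B3LYP-D3(BJ)/def2-SVP, geometries and harmonic frequencies included; 298.15 K, ideal gases at 1 atm each; in this class two molecules meet at the saddle point; each barrier is taken from the separated molecules. From electronic to Gibbs free energy a barrier adds three changes: zero-point energy, thermal enthalpy, and entropy times minus the temperature. This step's barrier goes from 6.1 kcal/mol in electronic energy to 19.3 kcal/mol in free energy: by +13.2 kcal/mol. +12.7 kcal/mol is the entropy term by itself: where two molecules moved and turned freely, one unit does so at the saddle point, and the rest has become vibration. 167 steps of the class are counted: their median correction is +12.6 kcal/mol, and four of five run from +11.6 kcal/mol to +13.7 kcal/mol; this step's correction lies inside that range. Adding 12.6 kcal/mol to the electronic barrier of each of these steps gave the one in free energy to within 1.1 kcal/mol in at least four cases in five: the margin to keep. Here: 18.7 kcal/mol by the sum, 19.3 kcal/mol by the calculation: 0.6 kcal/mol apart, inside the margin.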